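`CC[N-:2]/[N+:8](C)=[N:3]/C.FC(F)[C:4]#[CH:9]`

What changes at the reacting atoms when the two molecules of this reaction combine? An ethyl group sits on N2, a methyl group on N8 and a second methyl group on N3 in `CC[N-:2]/[N+:8](C)=[N:3]/C`, a chain of three nitrogen atoms. In `FC(F)[C:4]#[CH:9]`, a difluoromethyl group sits on C4 and one hydrogen on C9, the end carbon of the alkyne. The reaction as drawn is `CC[N-:2]/[N+:8](C)=[N:3]/C.FC(F)[C:4]#[CH:9]>>CC[N:2]1[N:8](C)[N:3](C)[C:4](C(F)F)=[CH:9]1`. The step drawn here, read from left to right, is a 1,3-dipolar cycloaddition of an azimine to an alkyne.

The chain is drawn with a formal negative charge on N2 and a formal positive charge on N8. N2 and N3 are its two ends, and N8 is its middle atom, joined to N2 by a single bond and to N3 by a double bond. The alkyne offers C4 and C9, linked by a triple bond, and each of these carbons bears one substituent. The pairing of the ends is read off the labels: N3 bonds to C4, the carbon with the difluoromethyl group, and N2 bonds to C9, the carbon with the hydrogen. Two bonds form, N3-C4 and N2-C9. The bond N3-N8 drops to a single bond. The bond C4-C9 is a triple bond in the alkyne and a double bond in the product. The product `CCN1C=C(C(F)F)N(C)N1C` is new in its five-membered ring of three nitrogen atoms and two carbon atoms, and it carries no formal charges. Each ring nitrogen now has three single bonds, and the ring holds one carbon-carbon double bond.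

B3LYP-D3(BJ)/def2-SVP, gas phase, for energies, geometries and harmonic frequencies alike; in this class two molecules meet at the saddle point, and both barriers count from the separated molecules. The energy that vibrations keep at absolute zero, the zero-point energy, differs between starting point and saddle point: that difference is added. This reaction's barrier: 15.6 kcal/mol in electronic energy, 16.7 kcal/mol with zero-point energy; the correction is +1.1 kcal/mol. 338 reactions counted for the class: a median correction of +1.0 kcal/mol, four in five between +0.7 kcal/mol and +1.3 kcal/mol. Adding 1.0 kcal/mol to the electronic barrier of each of these reactions gave the one with zero-point energy to within 0.3 kcal/mol in at least four cases in five: the margin to keep. This reaction's own sum, 16.6 kcal/mol, misses the computed 16.7 kcal/mol by 0.1 kcal/mol: inside the margin.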